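At the saddle point of this step, which of the two bonds to silicon has come further, the one being made or the one being lost?

Structures first: `c1ccc(C/[CH:8]=[CH:2]\[CH2:9][SiH3:6])cc1>>c1ccc(C[C@H:8]([SiH3:6])[CH:2]=[CH2:9])cc1`. As drawn, from left to right, this step is a 1,3-silyl shift of an allylsilane.

Left side: the silyl group sits on C9 by way of Si6, C9 is joined to C2, and C2-C8 is the double bond, drawn cis, with a benzyl group on C8. Right side: Si6 sits on C8, which still carries the benzyl group and is now a stereocentre, and C9 has become a methylene end. Si6-C8 forms and Si6-C9 breaks. C9-C2 rises to a double bond and C2-C8 drops to a single bond. Open points: how long are the two bonds to silicon at the saddle point, how far has each changed, is there any separate stage on the way, which way does charge move, and what does it all cost?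

Reference lengths for the two ends: the calculation has Si6-C9 measuring 1.90 Å at the reactant end of the path and Si6-C8 measuring 1.91 Å at the product end of the path. The saddle point shows Si6-C8 at 2.35 Å and Si6-C9 at 2.35 Å at the transition state. The path has a single stage.

Now bond orders, with a reminder to myself that charges are IAO charges and bond orders are Wiberg bond orders in the IAO basis. The two bonds to silicon come to a bond order of 0.25 for Si6-C8 at the transition state and a bond order of 0.26 for Si6-C9. The carbon frame carries a bond order of 1.27 for C9-C2 and a bond order of 1.28 for C2-C8. Measured against each bond's own two ends, Si6-C8 stands at 26% of its change in bond order, and Si6-C9 stands at 73% of its change in bond order. Which one, then? Si6-C9 is further along than Si6-C8 at the transition state. For the step as a whole, on average the two forming and breaking bonds stand at 50% of their change in bond order at the transition state, and the optimised structure has a synchronicity of 0.52 at the transition state. As for its place between reactant and product, this is a central transition state.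

Which way does charge move at the reacting atoms? For silicon the calculation has 0.63 e on Si6 at the reactant end of the path and 0.74 e on Si6 at the transition state. At the other end of the new bond the values are -0.15 e on C8 at the reactant end of the path and -0.27 e on C8 at the transition state.

Now the cost of all this. Energies are given in free energy (harmonic, 1 atm) at B3LYP-D3(BJ)/def2-SVP in the gas phase, unless something else is named, and a barrier is counted from the reactant at its lowest located minimum. The barrier in free energy (harmonic, 1 atm) above the reactant at its lowest located minimum in the gas phase, always with the saddle point and the minima on both sides as optimised at B3LYP-D3(BJ)/def2-SVP, comes to 52.2 kcal/mol at B3LYP-D3(BJ)/def2-SVP, 50.7 kcal/mol at B3LYP-D3(BJ)/def2-TZVP, 49.9 kcal/mol at M06-2X/6-311+G(d,p) and 52.6 kcal/mol at ωB97X-D/6-311+G(d,p). What about a continuum around the molecule? Going from the gas phase to the SMD (solvation model based on density) continuum model of acetonitrile at B3LYP-D3(BJ)/def2-SVP, in electronic energy, moves the barrier, counted from the reactant at its lowest located minimum, by 0.4 kcal/mol, which counts as about the same.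

And where does the step end? It closes with a reaction energy of 3.7 kcal/mol in free energy (harmonic, 1 atm) between the separate, relaxed molecules of the two sides at B3LYP-D3(BJ)/def2-SVP in the gas phase.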